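`Br[c:9]1o[cH:8][cH:6][cH:3]1.NC(=O)[CH:2]=[CH2:1]`

Student: How high is the barrier for this cycloaddition, and how does the answer depend on the level at which I ask?

Tutor: Start with the ring of atoms in which the bonds change. At the saddle point the reacting atoms C9, C3, C6, C8, C1 and C2 form a ring of six atoms; the shape is exo, with the amide carbonyl group s-cis to the C2-C1 double bond. The furan `Br[c:9]1o[cH:8][cH:6][cH:3]1` brings four of these carbons. C9 carries the bromine, and both C9 and C8 are joined to the ring oxygen. The acrylamide `NC(=O)[CH:2]=[CH2:1]` brings C1, a methylene end, and C2, which bears the amide group.

Now read the changes off the drawn structures. C9-C2 forms and C8-C1 forms. C9-C3 drops to a single bond, C6-C8 drops to a single bond, and C2-C1 drops to a single bond. C3-C6 rises to a double bond. What comes out is the bicycle `NC(=O)[C@@H:2]1[C@:9]2(Br)O[C@@H:8]([CH:6]=[CH:3]2)[CH2:1]1`, with the oxygen as a bridge from C9 to C8.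

Your question needs an energy, and an energy needs a convention. In what I say next, the level is B3LYP-D3(BJ)/def2-SVP in the gas phase and the energies are given in electronic energy, unless something else is named; a barrier is counted from the separated molecules. The saddle point and the minima on both sides were optimised there, and every other level is a single point on those structures.

How high is the barrier, then? For the geometry's own level the calculation gives a barrier in electronic energy above the separated molecules at B3LYP-D3(BJ)/def2-SVP in the gas phase that comes to 15.4 kcal/mol. Beside it stands a -12.5 kcal/mol reaction energy in electronic energy between the separate, relaxed molecules of the two sides at B3LYP-D3(BJ)/def2-SVP in the gas phase.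

What does a change of basis set alone do? The single points yield a barrier in electronic energy above the separated molecules at B3LYP-D3(BJ)/def2-TZVP//B3LYP-D3(BJ)/def2-SVP in the gas phase that comes to 19.0 kcal/mol. Set against the starting level, in electronic energy in the gas phase, the change from B3LYP-D3(BJ)/def2-SVP to B3LYP-D3(BJ)/def2-TZVP//B3LYP-D3(BJ)/def2-SVP raises the barrier, counted from the separated molecules, by 3.7 kcal/mol. The product side comes with a -7.2 kcal/mol reaction energy in electronic energy between the separate, relaxed molecules of the two sides at B3LYP-D3(BJ)/def2-TZVP//B3LYP-D3(BJ)/def2-SVP in the gas phase.

And the third level? Here the computed result is a barrier in electronic energy above the separated molecules at ωB97M-V/def2-TZVP//B3LYP-D3(BJ)/def2-SVP in the gas phase that comes to 19.5 kcal/mol, along with a -16.2 kcal/mol reaction energy in electronic energy between the separate, relaxed molecules of the two sides at ωB97M-V/def2-TZVP//B3LYP-D3(BJ)/def2-SVP in the gas phase. As for the shift, in electronic energy in the gas phase, the change from B3LYP-D3(BJ)/def2-SVP to ωB97M-V/def2-TZVP//B3LYP-D3(BJ)/def2-SVP raises the barrier, counted from the separated molecules, by 4.1 kcal/mol.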